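As drawn, two groups sit on or next to the reacting atoms: `FC(F)(F)[C:8]([CH:2]=[CH2:9])=[CH2:7].Clc1ccccc1[CH:5]=[O:1]>>FC(F)(F)[C:8]1=[CH:2][CH2:9][C@@H:5](c2ccccc2Cl)[O:1][CH2:7]1`. In the diene `[CH2:9]=[CH:2][C:8](=[CH2:7])C(F)(F)F` a trifluoromethyl group stands on C8, the carbon between C7 and C2, and the two methylene ends are C7 and C9. In the aldehyde `[O:1]=[CH:5]c1ccccc1Cl` the carbonyl carbon C5 bears the aryl ring. Two bonds form, C9-C5 and C7-O1, and a ring of six atoms closes. C5-O1, C2-C9 and C7-C8 drop to single bonds, and C2-C8 rises to a double bond.

What differs between the two reactions? The group on C5, an atom that gains a bond. In the 2-chlorophenyl member the chlorine stands on the ring carbon next to the one attached to C5. In the 3-cyanophenyl member, whose aldehyde is `N#Cc1cccc(C=O)c1`, the cyano group stands at the meta position of that ring.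

What would such a change do to the barrier? The forecaster reasoned that the cyano group would make C5 more electron poor. It expected that group to add no burden to the endo arrangement at that distance. The forecaster judged the chlorine a weaker help to the carbonyl than a cyano group. Beside C5, the chlorine was expected to cost some repulsion near the incoming C9 end. The forecaster concluded that the 3-cyanophenyl member would have the lower barrier and guessed a size for the gap.

What follows is electronic energy at ωB97M-V/def2-TZVP on geometries from B3LYP-D3(BJ)/def2-SVP in the gas phase, with each barrier counted from the separated molecules, wherever nothing else is named. The blind forecast that the 3-cyanophenyl member would have the lower barrier does not hold: the barrier in electronic energy above the separated molecules at ωB97M-V/def2-TZVP//B3LYP-D3(BJ)/def2-SVP in the gas phase for the 3-cyanophenyl member, 22.3 kcal/mol, is higher than that for the 2-chlorophenyl member, 20.9 kcal/mol. On the size of the gap, the blind forecast of 1.2 kcal/mol for the gap by which the 3-cyanophenyl member would lie below the other, both barriers taken in electronic energy above the separated molecules at ωB97M-V/def2-TZVP//B3LYP-D3(BJ)/def2-SVP in the gas phase, came out 2.6 kcal/mol too large.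

How far apart do the two members stand, then? The barrier in electronic energy above the separated molecules at ωB97M-V/def2-TZVP//B3LYP-D3(BJ)/def2-SVP in the gas phase of the 3-cyanophenyl member lies 1.4 kcal/mol above that of the 2-chlorophenyl member.

That figure is one energy difference, and the transition states themselves still have to be opened. The changed group stands on C5. The next bond to ask about is C9-C5, and then C7-O1. For each of them a sceptic wants the length and the progress, member beside member. The bond orders are of Wiberg's kind, in the IAO basis, at B3LYP-D3(BJ)/def2-SVP. The two members are about the same in the C9-C5 distance, the C7-O1 distance, the share of its change in bond order that C9-C5 has made and the share of its change in bond order that C7-O1 has made, all at the transition state.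

Within one member, does either forming bond run ahead of the other? C7-O1 and C9-C5 are about equally far along at the transition state of the 2-chlorophenyl member. The same question goes to the other member: C7-O1 and C9-C5 are about equally far along at the transition state of the 3-cyanophenyl member.

Where on the path does the saddle point stand? The transition state is central in both members.

Where does the step end, once the rings of `FC(F)(F)C1=CC[C@@H](c2ccccc2Cl)OC1` and `N#Cc1cccc([C@@H]2CC=C(C(F)(F)F)CO2)c1` have closed? The reaction energy in electronic energy between the separate, relaxed molecules of the two sides at ωB97M-V/def2-TZVP//B3LYP-D3(BJ)/def2-SVP in the gas phase for the 3-cyanophenyl member, -27.6 kcal/mol, is higher than that for the 2-chlorophenyl member, -29.0 kcal/mol.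

One check remains: how do the barriers stand at the level that supplied the geometries? The barrier in electronic energy above the separated molecules at B3LYP-D3(BJ)/def2-SVP in the gas phase for the 2-chlorophenyl member, 14.9 kcal/mol, is lower than that for the 3-cyanophenyl member, 16.4 kcal/mol.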